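The dipole `O=C1CC[N+:5](=[CH2:4])[N-:1]1` is a five-membered ring with an exocyclic methylene group. Its methylene carbon is C4, on the positively charged N5; the negatively charged N1 is bonded to N5 and to the ring carbonyl carbon. Two alkenes meet it. One is `CN(C)C(=O)[CH:9]=[CH2:7]`, with the dimethylcarbamoyl group on C9; the other is `COC(OC)[CH:9]=[CH2:7]`, with the dimethoxymethyl group on C9. In both, C7 is a bare methylene end. The dimethylcarbamoyl reaction, as drawn, is `O=C1CC[N+:5](=[CH2:4])[N-:1]1.CN(C)C(=O)[CH:9]=[CH2:7]>>CN(C)C(=O)[C@H:9]1[N:1]2C(=O)CC[N:5]2[CH2:4][CH2:7]1`. In both reactions C4-C7 and N1-C9 form, while C4-N5 and C7-C9 each drop to a single bond. The group that differs sits on an atom that gains a bond.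

What should that change do to the barrier? The forecaster reasoned that the carbonyl of the dimethylcarbamoyl group would conjugate with the double bond and accept electron density from the dipole. It argued that the saturated dimethoxymethyl group could not conjugate and would leave the alkene unpolarized. The forecaster concluded that the dimethylcarbamoyl member would have the lower barrier, and it guessed a figure for the gap by which that barrier would lie below the other.

For the energies, unless the sentence names something else, read every energy as electronic energy at ωB97M-V/def2-TZVP on geometries from B3LYP-D3(BJ)/def2-SVP in the gas phase and every barrier as measured from the separated molecules. Each member's transition state is the exo one; the endo paths are not compared here. The blind forecast that the dimethylcarbamoyl member would have the lower barrier holds: the barrier in electronic energy above the separated molecules at ωB97M-V/def2-TZVP//B3LYP-D3(BJ)/def2-SVP in the gas phase for the dimethoxymethyl member, 7.7 kcal/mol, is higher than that for the dimethylcarbamoyl member, 1.8 kcal/mol. On the size of the gap, the blind forecast of 3.0 kcal/mol for the gap by which the dimethylcarbamoyl member would lie below the other, both barriers taken in electronic energy above the separated molecules at ωB97M-V/def2-TZVP//B3LYP-D3(BJ)/def2-SVP in the gas phase, came out 2.9 kcal/mol too small. In the calculation, the barrier in electronic energy above the separated molecules at ωB97M-V/def2-TZVP//B3LYP-D3(BJ)/def2-SVP in the gas phase of the dimethoxymethyl member lies 5.9 kcal/mol above that of the dimethylcarbamoyl member. For a second look at the two barriers, the barrier in electronic energy above the separated molecules at B3LYP-D3(BJ)/def2-SVP in the gas phase for the dimethoxymethyl member, 1.6 kcal/mol, is higher than that for the dimethylcarbamoyl member, -4.5 kcal/mol.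

What happens at the bond that touches the changed carbon? The group stands on C9. The bond to ask about next is N1-C9. In the optimised structures, N1-C9 at the transition state of the dimethylcarbamoyl member, 2.38 Å, is longer than that bond at the transition state of the dimethoxymethyl member, 2.33 Å.

By bond order is meant the Wiberg bond order in the IAO basis, at B3LYP-D3(BJ)/def2-SVP. How far have N1-C9 and C4-C7 come at each transition state? The two members are about the same in the share of its change in bond order that C4-C7 has made and the share of its change in bond order that N1-C9 has made, all at the transition state. At the transition state of the dimethylcarbamoyl member, N1-C9 is less advanced than C4-C7. As for the place on the path, the transition state is early in both members.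

Where does the step end? The reaction energy in electronic energy between the separate, relaxed molecules of the two sides at ωB97M-V/def2-TZVP//B3LYP-D3(BJ)/def2-SVP in the gas phase for the dimethylcarbamoyl member, -47.8 kcal/mol, is higher than that for the dimethoxymethyl member, -50.1 kcal/mol.

What remains is C4-C7, the bond that joins the methylene carbon of the dipole to the bare alkene end. C4-C7 at the transition state of the dimethylcarbamoyl member, 2.04 Å, is shorter than that bond at the transition state of the dimethoxymethyl member, 2.14 Å. Does the C4-C7 distance go along with the barrier in this pair?

In this pair the lower barrier in electronic energy above the separated molecules at ωB97M-V/def2-TZVP//B3LYP-D3(BJ)/def2-SVP in the gas phase goes with the shorter C4-C7 distance at the transition state.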